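Which bonds change in the step `Clc1ccc[n:8]c1.C[C:7](=[O:2])[O:9][OH:5]>>Clc1ccc[n+:8]([O-:5])c1.C[C:7]([OH:2])=[O:9]`, and what barrier does this step carry?

The step drawn here, read from left to right, is an oxidation of a pyridine at nitrogen to its N-oxide by a peracid.

N8 is a ring nitrogen of a six-membered ring, bonded only to two ring carbons, each of which bears a hydrogen atom. The chlorine stands on the ring carbon beyond one of these two neighbours, one atom removed from N8. The other molecule is peracetic acid. Its C7 carries a methyl group, a double bond to O2 and a single bond to O9. The two oxygens of the peroxide link differ as drawn: O9 is the inner one, bonded to C7, and O5 is the outer one, bonded to H5. Every atom of both reactants is drawn with a formal charge of zero. The new bond N8-O5 forms between the two molecules. The O5-O9 bond breaks, and the O5-H5 bond breaks. H5-O2 forms on the other side of the peracid. C7-O2 drops to a single bond, and O9-C7 rises to a double bond. In the products, N8 bears O5 and a formal positive charge, O5 bears a formal negative charge, and O2 bears the former H5 as the hydroxyl group of acetic acid.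

One level throughout, B3LYP-D3(BJ)/def2-SVP, geometries and harmonic frequencies included; 298.15 K, ideal gases at 1 atm each; in this class two molecules meet at the saddle point; each barrier is taken from the separated molecules. Zero-point energy, thermal enthalpy and entropy all change on the way up; the first two changes, and minus the temperature times the third, make the electronic barrier a free energy of activation. A correction of +9.9 kcal/mol leads from this step's barrier of 14.3 kcal/mol in electronic energy to 24.2 kcal/mol in free energy. Taken alone the entropy term amounts to +10.1 kcal/mol; joining two freely moving molecules into one unit at the saddle point trades translation and rotation for vibration. +10.2 kcal/mol is the median correction over 58 of the class's steps, and +9.7 kcal/mol to +12.4 kcal/mol holds four in five of them; the step told here lies inside that range. Expect a further step's barrier in free energy to be its electronic barrier plus 10.2 kcal/mol, with a margin of 2.2 kcal/mol, as in at least four of five counted steps of the class. Tried on this step: 14.3 kcal/mol and 10.2 kcal/mol add up to 24.5 kcal/mol; the calculation gives 24.2 kcal/mol: 0.3 kcal/mol off, inside the margin.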